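What the forecaster could see was a pair of drawn structures, the list of bonds that change, and the method to be used. What it could not see was any energy, any length, any bond order. The starting material is `C=C=C(C)/C=C\N`, an open chain. With labels it reads `C=[C:4]=[C:8](C)/[CH:1]=[CH:2]\N`. C4 is the middle carbon of the allene, C8 carries the methyl group, C1 comes next along the chain, and C2 carries the amino group. The product is `C=[C:4]1[CH:1]2[CH:2](N)[C:8]12C`, in which two three-membered rings share the C8-C1 bond. To get there, C8-C2 forms and C1-C4 forms. The methylene group stays outside the cage, attached to C4.

The forecaster reasoned that building two small rings at once should put the product well above the open chain. It reasoned that the barrier would have to exceed that energy gap, and it expected the loss of conjugation in the allene and the enamine to add to the cost. From such a demanding climb the forecaster concluded that the transition state should be late and product-like in shape. The forecaster pictured the amino group pushing electron density along the chain, and it mistakenly assumed that C4 would be the site short of electrons, when that push in fact adds density to C4, the far end of the aminodiene. The forecaster thought that the two closures would therefore advance unequally. It expected C1-C4 to be the tighter contact at the saddle point. It expected C8-C2 to be the wider one, and it reasoned that the methyl group on C8 would resist that closure.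

Now to the optimised saddle point itself. The four reacting atoms C4, C8, C1 and C2 make up a ring of four there, and the structure has a single imaginary frequency of 426i cm-1. The contact next to the methyl group is the natural place to start looking, and the geometry shows a C8-C2 distance of 1.69 Å at the transition state. On that contact, the forecast of 2.15 Å for C8-C2 is 0.46 Å longer than the calculated value. For scale, the finished cage has a C8-C2 distance of 1.51 Å at the product end of the path.

The other closure joins the allene's middle carbon to C1. Here the saddle point has a C1-C4 distance of 2.14 Å at the transition state. The forecast of 1.95 Å for C1-C4 is 0.19 Å shorter than the calculated value. In the cage this bond ends up with a C1-C4 distance of 1.45 Å at the product end of the path.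

Lengths are one way to gauge a bond in the making, and the electron count between the atoms is another. A word on definitions is needed for that: the charges are IAO charges and the bond orders are of Wiberg's kind, in the IAO basis, at B3LYP-D3(BJ)/def2-SVP. By this yardstick C8-C2 stands at 70% of its change in bond order at the transition state, while C1-C4 stands at 51% of its change in bond order. Over the pair, on average the two forming bonds stand at 60% of their change in bond order. As to where the saddle point lies between the two ends, the blind forecast that the transition state would be late holds: the saddle point is late.

That leaves the question a chemist planning a route asks soonest: how high is the hill? The bookkeeping comes in one sentence: barriers are counted from the minimum at the reactant end of the path; unless something else is named they are given in electronic energy, in the gas phase, at ωB97M-V/def2-TZVP//B3LYP-D3(BJ)/def2-SVP. The cage is found with an 18.3 kcal/mol reaction energy in electronic energy between the minima at the two ends of the path at ωB97M-V/def2-TZVP//B3LYP-D3(BJ)/def2-SVP in the gas phase. The geometry method on its own yields a barrier of 74.9 kcal/mol in electronic energy above the minimum at the reactant end of the path at B3LYP-D3(BJ)/def2-SVP in the gas phase. A second functional on the same geometries returns a barrier of 72.3 kcal/mol in electronic energy above the minimum at the reactant end of the path at M06-2X/def2-TZVP//B3LYP-D3(BJ)/def2-SVP in the gas phase. The reference method arrives at a barrier of 73.0 kcal/mol in electronic energy above the minimum at the reactant end of the path at ωB97M-V/def2-TZVP//B3LYP-D3(BJ)/def2-SVP in the gas phase. Set against this value, the blind forecast of 57.0 kcal/mol for the barrier in electronic energy above the minimum at the reactant end of the path at ωB97M-V/def2-TZVP//B3LYP-D3(BJ)/def2-SVP in the gas phase lies 16.0 kcal/mol under the calculated value.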